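Here is the reaction as drawn: `C[C:9]#[C:1]C.Cl[B:7](Cl)[Cl:5]>>C/[C:9](=[C:1](\C)[Cl:5])[B:7](Cl)Cl`. What sits on the reacting atoms? Each alkyne carbon, C9 and C1, carries one methyl group beside the triple bond between them, and the boron atom B7 of boron trichloride carries three chlorine atoms, one of which you can follow as Cl5. As drawn, from left to right, this step is a haloboration of an alkyne, boron and the halogen adding to one side over four centres. Which bonds change, then? Look at boron: C9-B7 forms and B7-Cl5 breaks. Now look at Cl5: it changes partner, and C1-Cl5 forms. And the carbon-carbon link? C9-C1, a triple bond in the alkyne, is a double bond in the product. What is new in the product? C9 bears the boron atom with its two remaining chlorines, C1 bears Cl5, and as drawn boron and Cl5 stand on one side of the double bond, the two methyl groups on the other. The two barriers are taken from the separated molecules; one level serves throughout, B3LYP-D3(BJ)/def2-SVP, for geometries and harmonic frequencies too; free energies are for ideal gases at 1 atm each, 298.15 K; in this class two molecules meet at the saddle point. Zero-point energy, thermal enthalpy and entropy all change on the way up; the first two changes, and minus the temperature times the third, make the electronic barrier a free energy of activation. The electronic barrier of this step, 8.2 kcal/mol, becomes 20.9 kcal/mol in free energy: the correction amounts to +12.7 kcal/mol. Taken alone the entropy term amounts to +12.5 kcal/mol; joining two freely moving molecules into one unit at the saddle point trades translation and rotation for vibration. 59 of this class's steps give a median correction of +12.3 kcal/mol; their middle four fifths span +10.4 kcal/mol to +13.9 kcal/mol; the step told here lies inside that range. With only the electronic barrier of a further step in hand: add 12.3 kcal/mol, keep 1.9 kcal/mol as margin; at least four of five counted steps lay inside. On this step the rule predicts 20.5 kcal/mol, the calculation finds 20.9 kcal/mol, 0.4 kcal/mol away, inside the margin.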